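`C[O:8][C:6][CH2:3]c1ccc(Cl)cc1`

Both reactions share a methoxy group on a divalent carbon, C6, and a neighbouring carbon, C3, that carries the hydrogen H3, as in `C[O:8][C:6][CH2:3]c1ccc(Cl)cc1`. As drawn, C6 holds only two bonds, one to O8 and one to C3, and C3 carries two hydrogens, one of them H3. The step moves H3 across: H3-C6 forms, H3-C3 breaks and C3-C6 rises to a double bond. Each product keeps the methoxy group on C6 and the varied group on C3, now joined across the new double bond.

One thing differs, the group on C3: a 4-chlorophenyl ring in one reaction, a fluoro group in the other. The 4-chlorophenyl member runs as `C[O:8][C:6][CH2:3]c1ccc(Cl)cc1>>C[O:8]/[CH:6]=[CH:3]/c1ccc(Cl)cc1`, and the fluoro member as `C[O:8][C:6][CH2:3]F>>C[O:8]/[CH:6]=[CH:3]/F`. The change stands directly on a reacting atom, the carbon that gives up H3. What does this change do to the barrier? Where does H3 stand between C3 and C6 at the transition state in each member? What charge sits on C3 there? Where does each step end?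

Energies come first. Barriers are counted from the minimum at the reactant end of the path; unless something else is named they are given in electronic energy, in the gas phase, at ωB97M-V/def2-TZVP//B3LYP-D3(BJ)/def2-SVP. From the fluoro member to the 4-chlorophenyl member the barrier in electronic energy above the minimum at the reactant end of the path at ωB97M-V/def2-TZVP//B3LYP-D3(BJ)/def2-SVP in the gas phase goes down by 3.5 kcal/mol, from 23.7 kcal/mol to 20.2 kcal/mol.

Next come the two transition states. The group stands on C3, and the bond to ask about is H3-C3, then H3-C6 at the receiving carbon. For what comes now, by bond order is meant the Wiberg bond order in the IAO basis, by charge the IAO charge, at B3LYP-D3(BJ)/def2-SVP. In the optimised structures, H3-C6 at the transition state of the fluoro member, 1.33 Å, and H3-C3, 1.34 Å, are about the same, and H3-C6 at the transition state of the 4-chlorophenyl member, 1.32 Å, and H3-C3, 1.33 Å, are about the same. Across the pair, the transition state is central in both members, and the two members are about the same in the H3-C6 distance, the H3-C3 distance, the charge on H3 and the charge on C6, all at the transition state.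

What of C3, the atom that bears the varied group? The charge on C3 at the transition state of the fluoro member, 0.11 e, is more positive than that at the transition state of the 4-chlorophenyl member, -0.18 e.

Both paths end at the drawn products, and the reaction energy in electronic energy between the minima at the two ends of the path at ωB97M-V/def2-TZVP//B3LYP-D3(BJ)/def2-SVP in the gas phase for the 4-chlorophenyl member, -49.6 kcal/mol, is lower than that for the fluoro member, -44.8 kcal/mol.

How far does the difference in barrier hang on the level of theory? The fluoro member has a barrier for the fluoro member of 22.0 kcal/mol in electronic energy above the minimum at the reactant end of the path at B3LYP-D3(BJ)/def2-SVP in the gas phase. The 4-chlorophenyl member has a barrier for the 4-chlorophenyl member of 18.3 kcal/mol in electronic energy above the minimum at the reactant end of the path at B3LYP-D3(BJ)/def2-SVP in the gas phase.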